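`CC(C)[S:3][O:1][CH2:4][C:2]#[C:6]c1ccc(C#N)cc1`

A: Look at the atoms as drawn. An isopropyl group sits on S3, S3 is bonded to O1, O1 to the methylene carbon C4, and C4 to C2. C2 and C6 share a triple bond, and C6 carries a benzene ring with a cyano group in the para position.

B: Show me the step.

A: `CC(C)[S:3][O:1][CH2:4][C:2]#[C:6]c1ccc(C#N)cc1>>CC(C)[S@:3](=[O:1])[C:6](c1ccc(C#N)cc1)=[C:2]=[CH2:4]`

B: Which bonds change?

A: C6-S3 forms and C4-O1 breaks, C2-C4 and O1-S3 each rise to a double bond, and C2-C6 drops from a triple to a double bond. As drawn, from left to right, this step is a [2,3]-sigmatropic rearrangement of a propargylic sulfenate to an allenyl sulfoxide.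

B: What would one expect from those structures alone?

A: The forecaster reasoned that sulfur would push electron density toward C6 as the carbon-oxygen bond loosened, so the electron-poor ring should ease the barrier. Sulfoxide formation should make the reaction clearly downhill, but the allene should temper that gain.

B: How high does the barrier come out?

A: The setting, unless another is named: electronic energy, ωB97M-V/def2-TZVP//B3LYP-D3(BJ)/def2-SVP, the gas phase, with a barrier measured from the reactant at its lowest located minimum. Here the calculation gives a 19.9 kcal/mol barrier in electronic energy above the reactant at its lowest located minimum at ωB97M-V/def2-TZVP//B3LYP-D3(BJ)/def2-SVP in the gas phase. The blind forecast of 19.0 kcal/mol for the barrier in electronic energy above the reactant at its lowest located minimum at ωB97M-V/def2-TZVP//B3LYP-D3(BJ)/def2-SVP in the gas phase was 0.9 kcal/mol too low, which counts as a hit.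

B: That is bare electronic energy. What do the other kinds of energy give?

A: With zero-point energy the step has an 18.6 kcal/mol barrier in electronic energy with zero-point energy above the reactant at its lowest located minimum at ωB97M-V/def2-TZVP//B3LYP-D3(BJ)/def2-SVP in the gas phase. Enthalpy gives an 18.1 kcal/mol barrier in enthalpy above the reactant at its lowest located minimum at ωB97M-V/def2-TZVP//B3LYP-D3(BJ)/def2-SVP in the gas phase.

B: And free energy?

A: The free energy of activation is the free-energy gap between the saddle point and the reactant, the quantity on which a rate constant depends. Harmonic modes give a 21.3 kcal/mol barrier in free energy (harmonic, 1 atm) above the reactant at its lowest located minimum at ωB97M-V/def2-TZVP//B3LYP-D3(BJ)/def2-SVP in the gas phase. The other standard state gives a 21.3 kcal/mol barrier in free energy (harmonic, 1 M) above the reactant at its lowest located minimum at ωB97M-V/def2-TZVP//B3LYP-D3(BJ)/def2-SVP in the gas phase. With low modes treated after Grimme the step has a 19.9 kcal/mol barrier in free energy (low modes after Grimme, 1 atm) above the reactant at its lowest located minimum at ωB97M-V/def2-TZVP//B3LYP-D3(BJ)/def2-SVP in the gas phase. That treatment at the other standard state gives a 19.9 kcal/mol barrier in free energy (low modes after Grimme, 1 M) above the reactant at its lowest located minimum at ωB97M-V/def2-TZVP//B3LYP-D3(BJ)/def2-SVP in the gas phase.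

B: Same geometries, other levels: what comes out?

A: On the geometries optimised at B3LYP-D3(BJ)/def2-SVP, the saddle point's and those of the minima on both sides, the barrier in electronic energy above the reactant at its lowest located minimum in the gas phase comes to 20.7 kcal/mol at B3LYP-D3(BJ)/def2-SVP, 22.5 kcal/mol at M06-2X/def2-TZVP, 19.5 kcal/mol at PBE0-D3(BJ)/def2-SVP, 20.2 kcal/mol at ωB97X-D/def2-TZVP and 19.9 kcal/mol at ωB97M-V/def2-TZVP.

B: And each one set against the level of the geometry?

A: Going from B3LYP-D3(BJ)/def2-SVP to M06-2X/def2-TZVP//B3LYP-D3(BJ)/def2-SVP, in electronic energy in the gas phase, raises the barrier, counted from the reactant at its lowest located minimum, by 1.8 kcal/mol. Next, going from B3LYP-D3(BJ)/def2-SVP to PBE0-D3(BJ)/def2-SVP//B3LYP-D3(BJ)/def2-SVP, in electronic energy in the gas phase, lowers the barrier, counted from the reactant at its lowest located minimum, by 1.2 kcal/mol. Then, going from B3LYP-D3(BJ)/def2-SVP to ωB97X-D/def2-TZVP//B3LYP-D3(BJ)/def2-SVP, in electronic energy in the gas phase, moves the barrier, counted from the reactant at its lowest located minimum, by 0.5 kcal/mol: the two values count as about the same.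

B: Where does the step lead?

A: Turning to the energy of the two ends, the blind forecast of -15.0 kcal/mol for the reaction energy in electronic energy between the reactant and the product, each at its lowest located minimum at ωB97M-V/def2-TZVP//B3LYP-D3(BJ)/def2-SVP in the gas phase was 12.6 kcal/mol too low. The step has a reaction energy of -2.4 kcal/mol in electronic energy between the minima at the two ends of the path at ωB97M-V/def2-TZVP//B3LYP-D3(BJ)/def2-SVP in the gas phase.

B: Counted from the lowest minimum on each side?

A: That count gives a reaction energy of -2.4 kcal/mol in electronic energy between the reactant and the product, each at its lowest located minimum at ωB97M-V/def2-TZVP//B3LYP-D3(BJ)/def2-SVP in the gas phase.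

B: And at the level of the geometry?

A: The step has a reaction energy of 5.7 kcal/mol in electronic energy between the minima at the two ends of the path at B3LYP-D3(BJ)/def2-SVP in the gas phase.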